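Start with what sits on the reacting atoms in `COC(=O)[c:9]1c(=O)o[cH:2][cH:4][cH:8]1.C1[CH:5]=[CH:6]1>>COC(=O)[C@@:9]12C(=O)O[C@@H:2]([CH:4]=[CH:8]1)[C@H:6]1C[C@@H:5]21`.

The step drawn here, read from left to right, is a Diels-Alder reaction of a 2-pyrone with an alkene.

On the pyrone `COC(=O)[c:9]1[cH:8][cH:4][cH:2]oc1=O`, C9 carries the methyl ester group and is also bonded to the ring carbonyl carbon, which puts two carbonyl groups directly on this one ring atom, and it bears no hydrogen. Its other ring neighbour is C8, which bears one hydrogen. Across the ring, C2 bears one hydrogen and is bonded to the ring oxygen, and that oxygen links it to the ring carbonyl carbon. C4 stands between C2 and C8 and bears one hydrogen. Written with localised double bonds, the pyrone has one between C2 and C4 and one between C8 and C9. The other molecule, `[CH:6]1=[CH:5]C1`, is cyclopropene, a ring of three carbons. C5 and C6 are its two alkene carbons, each with one hydrogen, and the third ring atom is a methylene carbon bonded to both.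

C9-C5 forms between the ester-bearing carbon and one alkene carbon, and C2-C6 forms between the oxygen-bearing carbon and the other. Inside the pyrone, C9-C8 drops to a single bond and C4-C2 drops to a single bond, while C8-C4 rises to a double bond. In the three-carbon ring, C5-C6 drops to a single bond.

The product `COC(=O)[C@:9]12[CH:8]=[CH:4][C@H:2](OC1=O)[C@H:6]1C[C@H:5]12` holds a new six-membered carbon ring made of C9, C8, C4, C2, C6 and C5. The ring carbonyl and ring oxygen now span C9 and C2 as a bridge. C9 now has four carbon neighbours, and the three-carbon ring stays as a cyclopropane that shares C5-C6 with the new ring.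

On geometries from B3LYP-D3(BJ)/def2-SVP throughout: electronic energies in the gas phase, with barriers from the separated molecules.

Between B3LYP-D3(BJ)/def2-SVP and B3LYP-D3(BJ)/def2-TZVP this step's barrier moves by +3.3 kcal/mol: from 4.7 kcal/mol to 8.0 kcal/mol.

In its class, 36 steps computed alike, the same change comes to +4.8 kcal/mol in the median and to between +3.5 kcal/mol and +6.1 kcal/mol in eight of ten: this step lies under the lower end of that span.

What to allow for on a next step of this class computed alike: 1.3 kcal/mol around the barrier at B3LYP-D3(BJ)/def2-SVP with the class's median added, as in eight of ten or more of these steps.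

On this step itself 4.7 kcal/mol with the median added gives 9.5 kcal/mol, 1.5 kcal/mol from the 8.0 kcal/mol at B3LYP-D3(BJ)/def2-TZVP: outside that allowance; with nothing added the two barriers lie 3.3 kcal/mol apart; this step is one of the 36 steps counted.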